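Read from left to right, `COC(=O)[C:1](C)=[N+:2]=[N-:8].FC(F)(F)[C:7]#[CH:6]>>COC(=O)[C@:1]1(C)[N:2]=[N:8][CH:6]=[C:7]1C(F)(F)F` places a methyl group and a methyl ester group on the diazo carbon C1, and a trifluoromethyl group on the alkyne carbon C7, whose neighbour C6 bears a single hydrogen. C1 carries no hydrogen. It is bonded to N2, which bears the formal positive charge, and N2 is bonded to the terminal nitrogen N8, which bears the formal negative charge. C1-N2 and N2-N8 are both drawn as double bonds, and C7-C6 is drawn as a triple bond. The two reacting ends of the diazo compound are therefore C1 and N8, with N2 between them, and the two reacting ends of the alkyne are C7 and C6.

The product shows how these ends pair. C1 is bonded to C7 and N8 to C6, so the carbon bearing the trifluoromethyl group stands next to C1 and the carbon bearing the hydrogen stands next to N8. C1-C7 and N8-C6 are the two bonds that form in this step. The product contains a ring of five atoms, three carbons and two nitrogens, in the sequence C1, N2, N8, C6, C7. Within that ring C1-N2 is a single bond, while N2-N8 and C7-C6 are double bonds, and neither nitrogen bears a formal charge. The ester and methyl groups stay on C1, the trifluoromethyl group stays on C7, and C6 keeps its hydrogen. C1 now bears four different substituents, and the product is drawn with one configuration at that centre.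

At the saddle point the reacting atoms form a ring of five atoms, and the ester carbonyl group is s-trans to the C1-N2 bond. The drawings settle which atoms end up bonded. They leave open the height of the barrier, and that is what the calculation can address.

Energies are electronic, at B3LYP-D3(BJ)/def2-SVP; the barrier is counted from the complex of the two partners; each number in a solvent rests on single points at the gas-phase geometries and is set against the gas phase; 0.5 kcal/mol or less counts as about the same. The calculation gives this step a barrier of 15.9 kcal/mol in the gas phase. Acetonitrile raises the barrier by 0.4 kcal/mol in the conductor-like model and raises it by 0.1 kcal/mol in SMD: both count as about the same as in the gas phase. Toluene raises the barrier by 0.2 kcal/mol in the conductor-like model and raises it by 0.1 kcal/mol in SMD: both count as about the same as in the gas phase. In the conductor-like model the barrier comes out about the same in acetonitrile and in toluene: 0.2 kcal/mol apart. The charges are IAO charges. The labelled atoms are the diazo carbon C1, the nitrogens N2 and N8, and the alkyne carbons C6 and C7 as drawn: at them C1-C7 and N8-C6 form, C1-N2 drops to a single bond, C7-C6 drops to a double bond, and N2-N8 is drawn as a double bond on both sides. At the transition state the labelled atoms bear 0.16 e less charge, signs aside, than at the reactant end of the path. Of every 100 steps computed alike whose labelled atoms bear over 0.10 e less charge, signs aside, at the transition state, acetonitrile in the conductor-like model lowers the barrier in 31, leaves it about the same in 36 and raises it in 33: this step is one of the 36 with about the same barrier; in SMD acetonitrile leaves this step's barrier about the same.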